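As drawn in `CC(C)(C)[C:1]1=[CH:6][S:2][C:4](C)(C)[CH:7]=[CH:5]1>>CC(C)(C)/[C:1](=[CH:5]/[CH:7]=[C:4](C)C)[CH:6]=[S:2]`, the sulfur S2 has two ring carbons as neighbours: C4 carries two methyl groups and no hydrogen, and C6 carries one hydrogen and is joined to C1, which bears a tert-butyl group. The step drawn here, read from left to right, is a six-electron ring opening of a 2H-thiopyran, in which the bond from sulfur to the saturated ring carbon breaks, to an open-chain thiocarbonyl compound with a cis middle double bond. The reactant is a six-membered ring of five carbons and one sulfur. Its two carbon-carbon double bonds are C1-C6 and C7-C5, and C5 and C7 each carry one hydrogen. The product is an open chain that runs through S2, C6, C1, C5, C7 and C4, with sulfur at one end and the carbon bearing the methyl groups at the other. C6, with its hydrogen, is the thiocarbonyl carbon, and C1 is the branch point of the chain. S2-C4 breaks, and no new pair of atoms is joined. S2-C6 rises to a double bond, C4-C7 rises to a double bond and C5-C1 rises to a double bond. C7-C5 drops to a single bond and C1-C6 drops to a single bond. Sulfur has two neighbours in the reactant and one in the product; C4 has four in the reactant and three in the product. The two levels differ in how the energy is computed, not in the structures: the geometries are those of B3LYP-D3(BJ)/def2-SVP; the comparison is of electronic energies in the gas phase; reaction energies are differences between the reactant and the product, each at its lowest located minimum. At B3LYP-D3(BJ)/def2-SVP this step's reaction energy is 15.5 kcal/mol; at ωB97M-V/def2-TZVP it is 22.8 kcal/mol; the shift is +7.3 kcal/mol. For this class (290 counted steps), the median shift is +5.6 kcal/mol and eight of ten fall between +3.8 kcal/mol and +7.0 kcal/mol; this step is among those counted and lies over that span. For a further step of this class, its reaction energy at B3LYP-D3(BJ)/def2-SVP plus 5.6 kcal/mol stands for the one at ωB97M-V/def2-TZVP, usually to within 1.8 kcal/mol, that span's farthest reach from its median; such a margin covers the move from one level to the other and says nothing of the error left at the second. This step by the rule: 15.5 kcal/mol plus 5.6 kcal/mol comes to 21.1 kcal/mol, where ωB97M-V/def2-TZVP gives 22.8 kcal/mol; the difference, 1.7 kcal/mol, is inside the margin; a step beyond the span's end nearer the median can still lie inside the margin, which is the span's longer side.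

How often such an estimate holds was counted on some computed cases of the class; for further cases it may hold less often.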